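How high is the barrier of this step, and how much does the number depend on the level I pick?

Look at the drawing before any energy: `C[C@@H:8]1[CH:1]=[C:4](Oc2ccccc2)[CH2:3][C:7](=O)[O:6]1>>C/[CH:8]=[CH:1]\[C:4](Oc1ccccc1)=[CH2:3].O=[C:7]=[O:6]`. The molecule on the left is a six-membered ring with one oxygen in it. C8 carries a methyl group and is bonded to the ring oxygen O6. O6 is bonded to C7, the carbonyl carbon, and C7 is joined to the methylene carbon C3. C3 stands next to C4, which carries the phenoxy group, and C4 is double-bonded to C1, which closes the ring back to C8.

Now compare the two sides. C3-C7 breaks and C8-O6 breaks, and C7 leaves with O6 and its carbonyl oxygen as carbon dioxide. O6-C7 rises to a double bond. In the diene, C3-C4 rises to a double bond, C1-C8 rises to a double bond, and C4-C1 drops to a single bond.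

The step drawn here, read from left to right, is a retro-hetero-Diels-Alder loss of carbon dioxide from a 3,6-dihydro-2-pyranone to a diene.

The saddle point and the minima on both sides were optimised at B3LYP-D3(BJ)/def2-SVP in the gas phase, and every other level here is a single point on those geometries. So two questions are open. How high does the saddle point stand above the reactant, and how far does that number differ from level to level?

Energies are given in electronic energy at B3LYP-D3(BJ)/def2-SVP in the gas phase, unless something else is named, and a barrier is counted from the reactant at its lowest located minimum. The step has a barrier of 35.5 kcal/mol in electronic energy above the reactant at its lowest located minimum at B3LYP-D3(BJ)/def2-SVP in the gas phase. Beside it stands a reaction energy in electronic energy between the separate, relaxed molecules of the two sides at B3LYP-D3(BJ)/def2-SVP in the gas phase that comes to 5.0 kcal/mol.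

Begin with the level that shares the basis set of the geometry's own. There the calculation arrives at a barrier of 37.3 kcal/mol in electronic energy above the reactant at its lowest located minimum at B3LYP/def2-SVP//B3LYP-D3(BJ)/def2-SVP in the gas phase. For the whole step this single point has a reaction energy in electronic energy between the separate, relaxed molecules of the two sides at B3LYP/def2-SVP//B3LYP-D3(BJ)/def2-SVP in the gas phase that comes to 0.5 kcal/mol. In electronic energy in the gas phase, the change from B3LYP-D3(BJ)/def2-SVP to B3LYP/def2-SVP//B3LYP-D3(BJ)/def2-SVP raises the barrier, counted from the reactant at its lowest located minimum, by 1.8 kcal/mol.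

Now let the basis set change, one after another. The next single point yields a barrier of 34.6 kcal/mol in electronic energy above the reactant at its lowest located minimum at B3LYP-D3(BJ)/6-31G(d)//B3LYP-D3(BJ)/def2-SVP in the gas phase. The two sides of the step come out with a reaction energy in electronic energy between the separate, relaxed molecules of the two sides at B3LYP-D3(BJ)/6-31G(d)//B3LYP-D3(BJ)/def2-SVP in the gas phase that comes to 6.5 kcal/mol. In electronic energy in the gas phase, the change from B3LYP-D3(BJ)/def2-SVP to B3LYP-D3(BJ)/6-31G(d)//B3LYP-D3(BJ)/def2-SVP moves the barrier, counted from the reactant at its lowest located minimum, by 0.9 kcal/mol, which counts as about the same.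

One basis set remains. With it the step has a barrier of 33.6 kcal/mol in electronic energy above the reactant at its lowest located minimum at B3LYP-D3(BJ)/def2-TZVP//B3LYP-D3(BJ)/def2-SVP in the gas phase. The same single points provide a reaction energy in electronic energy between the separate, relaxed molecules of the two sides at B3LYP-D3(BJ)/def2-TZVP//B3LYP-D3(BJ)/def2-SVP in the gas phase that comes to -0.6 kcal/mol. In electronic energy in the gas phase, the change from B3LYP-D3(BJ)/def2-SVP to B3LYP-D3(BJ)/def2-TZVP//B3LYP-D3(BJ)/def2-SVP lowers the barrier, counted from the reactant at its lowest located minimum, by 1.9 kcal/mol. Outside that comparison, ωB97M-V/def2-TZVP gives this step a reaction energy of +5.8 kcal/mol on the same geometries. Whether the step is uphill or downhill therefore depends on the level. ωB97M-V/def2-TZVP also gives this step a barrier of 42.1 kcal/mol.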